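A: The forecaster could see the drawn structures, the list of changing bonds and what was asked. It could see no number from any calculation. The reactant is `[H]/N=[C:9](/[N:2](C)[C:4]#C)[N:5](C)C`, and the products are `C[N:2]=[C:9]=N` and `C#[C:4][N:5](C)C`.

B: Read the change off the drawing for me.

A: In the reactant C4, the inner carbon of the ethynyl group, sits on N2, and both N2 and N5 sit on C9. In the products C4 sits on N5. N5-C4 forms, N2-C4 breaks, N5-C9 breaks. The reacting atoms N2, C9, N5 and C4 make up a ring of four atoms at the transition state.

B: How did the forecaster get to a barrier?

A: The forecaster pictured N5 attacking the alkynyl carbon from the same side as the departing N2. It reasoned that the alkyne would have to bend to take up the incoming electrons. The forecaster thought that the reactant would also give up the conjugation around C9. On the other side, it expected the lone pair on N5 and the in-plane pi system of the alkyne to soften the cost somewhat.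

B: And the two lengths?

A: The forecaster reasoned that the attack on C4 should be advanced for N2 to leave, so that the new bond would be substantially made. It pictured N5 as ammonium-like, so it expected the bond from N5 to C9 to be weakened. The forecaster thought that the small ring would keep that stretch in check.

B: Where did it put the transition state?

A: The forecaster argued that a developed new bond should point to the product side. Against that, it judged that N5-C9 would be far from broken and that the fragments would still sit together in the ring. It guessed a central transition state.

The RGD1 data set gives the saddle point and the energies: electronic energies at B3LYP-D3/TZVP in the gas phase, each side as the set optimised it, each molecule on its own. Ours, on the set's geometries, are the bond orders (Wiberg, IAO basis) and the IAO charges, at B3LYP-D3(BJ)/def2-SVP. The set assigned the saddle point to this reaction with a trained classifier, and it reports no path followed from it at a DFT level.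

B: Take the geometry of the four-atom ring before the energies.

A: The optimised saddle point has N5-C4 at 1.45 Å at the transition state. The forecast of 1.60 Å for N5-C4 came out 0.15 Å too long, which counts as a hit.

B: Then the bond from N5 to C9.

A: The same structure shows N5-C9 at 1.59 Å. For that bond, the forecast of 1.60 Å for N5-C9 came out 0.01 Å too long, which counts as a hit.

B: What about the bond that the forecaster gave no length for?

A: N2-C4 at the transition state, 1.96 Å, is longer than N5-C9, 1.59 Å.

B: Now the energies.

A: The products come with a reaction energy of 17.1 kcal/mol. The way back has a reverse barrier of 37.6 kcal/mol above the separate products. In the forward direction the calculation finds a barrier of 54.6 kcal/mol above the reactant. On the height: the blind forecast of 70.0 kcal/mol for the barrier came out 15.4 kcal/mol too high.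

B: How far has each bond come in bond order?

A: N5-C4 has made 78% of its change in bond order at the transition state, N2-C4 has made 67% of its change in bond order, and N5-C9 has made 35% of its change in bond order. On average the three forming and breaking bonds stand at 60% of their change in bond order.

B: And the position?

A: The blind forecast that the transition state would be central does not hold: the transition state is late.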